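`C[Si:3](C)(C)[C:2](C1CC1)=[O:6]`

Si3-O6 has to be made and Si3-C2 has to be broken in `C[Si:3](C)(C)[C:2](C1CC1)=[O:6]>>C[Si:3](C)(C)[O:6][C:2]C1CC1`. The step drawn here, read from left to right, is a 1,2-shift of silicon from carbon to oxygen in an acylsilane. The reactant, `C[Si:3](C)(C)[C:2](=[O:6])C1CC1`, has its carbonyl carbon at C2, double-bonded to O6, and this carbon also bears a cyclopropyl ring; Si3 carries three methyl groups, which make up a trimethylsilyl group. The product is `C[Si:3](C)(C)[O:6][C:2]C1CC1`, a siloxycarbene, with the trimethylsilyl group on O6 and a divalent carbon at C2. C2-O6 drops to a single bond. O6 has two drawn bonds on each side, the link to Si3 taking the place of the second bond to C2. C2 counts four drawn bonds in the reactant, with the double bond taken twice, and two in the product, and it carries no hydrogen on either side. Both molecules are neutral as drawn. The class is one in which one molecule becomes another; the level is B3LYP-D3(BJ)/def2-SVP in the gas phase, for geometries and harmonic frequencies too; for both reaction energies the reactant side's energy is taken off the product side's: a difference between the reactant and the product, each at its lowest located minimum. For this step the calculation gives a reaction energy of 27.4 kcal/mol in electronic energy and of 26.5 kcal/mol with zero-point energy: its correction is -0.9 kcal/mol. The correction is a change in zero-point energy, the energy that every vibration keeps even at absolute zero: no molecule is gained or lost here, so the correction reflects stiffer or softer vibrations, not more or fewer of them. Whatever the class, over 14,077 computed steps in which one molecule becomes another, the largest with 26 non-hydrogen atoms, the median correction is 0.0 kcal/mol, four in five from -0.9 kcal/mol to +1.8 kcal/mol; so a step of no known class is estimated by its electronic reaction energy unchanged, with 1.8 kcal/mol as the margin. The 105 steps counted for this class have their median correction at -0.7 kcal/mol, and four in five of the corrections lie between -0.9 kcal/mol and -0.3 kcal/mol; this step's own correction lies at the lower end of that range. On a further step of the class the estimate of the reaction energy with zero-point energy is its electronic reaction energy less 0.7 kcal/mol, give or take 0.4 kcal/mol, that range's farthest reach from its median; a margin here is on the correction alone, not on the reaction energy's own accuracy. This step by the coarser rule: 27.4 kcal/mol unchanged, against 26.5 kcal/mol from the calculation, a gap of 0.9 kcal/mol, inside that rule's margin of 1.8 kcal/mol. By the class's median, 27.4 kcal/mol less 0.7 kcal/mol, the estimate for this step is 26.7 kcal/mol: a gap of 0.2 kcal/mol to the computed 26.5 kcal/mol, inside the class's margin of 0.4 kcal/mol; of the two the class's rule lands nearer.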